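`CC(C)(CC#N)[C:7]#[CH:3].C[S:1][OH:8]`

I read the drawing before anything else. C7 is the internal alkyne carbon, and it carries a quaternary carbon. That quaternary carbon bears two methyl groups and a methylene with the cyano group on it. C3 is the terminal alkyne carbon, with its own hydrogen. C3 and C7 share the triple bond. The other partner is small. S1 carries a methyl group and O8, and O8 carries H8. Here is the whole step: `CC(C)(CC#N)[C:7]#[CH:3].C[S:1][OH:8]>>CC(C)(CC#N)[C:7](=[CH2:3])[S@:1](C)=[O:8]`. The step drawn here, read from left to right, is a syn addition of a sulfenic acid to an alkyne over five centres, giving the vinyl sulfoxide. I list the changes and commit to that list. C7-S1 forms. C3-H8 forms. O8-H8 breaks. C3-C7 drops to a double bond. S1-O8 rises to a double bond. H8 moves from O8 to C3, and S1 ends up on C7.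

Next comes the forecaster's reasoning from these structures. The forecaster reasoned that the lone pair on sulfur would drive the event. It expected S1 to reach C7 first, with H8 handed over to C3 only then. So C7-S1 should change before C3-H8 along the path. The forecaster argued that no cationic species would be stabilized enough to become a resting point, so the path should run in one stage. The forecaster judged that the transition state would be central, since an alkyne pi bond would be traded for a carbon-sulfur bond and a strong carbon-hydrogen bond. The forecaster guessed a figure for the barrier as well.

I set those guesses aside and turn to the calculation. Unless something else is named, an energy here is an electronic energy at B3LYP-D3(BJ)/def2-SVP in the gas phase, and a barrier is counted from the complex of the two partners. The charges are IAO charges and the bond orders are of Wiberg's kind, in the IAO basis. I watch H8, O8, C3, S1 and C7. At 26% of the stretch of the path in which the bonds change the electronic energy at B3LYP-D3(BJ)/def2-SVP in the gas phase is 12.0 kcal/mol above the complex of the two partners, with C3-H8 at 1.76 Å (bond order 0.11), C7-S1 at 2.65 Å (0.13), O8-H8 at 1.00 Å (0.75).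

Where does the transition state lie? The transition state comes at 54% of the stretch of the path in which the bonds change. The blind forecast that the transition state would be central holds: the three forming and breaking bonds have made 41% of their change in bond order at the transition state, on average: by that measure (under 40% early, over 60% late) it is central; where it lies on the way, in per cent of the stretch, is another measure.

How high is that saddle point? The calculation gives a 19.9 kcal/mol barrier in electronic energy above the complex of the two partners at ωB97M-V/def2-TZVP//B3LYP-D3(BJ)/def2-SVP in the gas phase. Right beside it I set a 17.3 kcal/mol barrier in electronic energy above the complex of the two partners at B3LYP-D3(BJ)/def2-SVP in the gas phase. The blind forecast of 18.0 kcal/mol for the barrier in electronic energy above the complex of the two partners at B3LYP-D3(BJ)/def2-SVP in the gas phase was 0.7 kcal/mol too high, which counts as a hit.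

Do O8-H8 and C3-H8 move as a pair? Along the path O8-H8 and C3-H8 change together. And where does C7-S1 stand against C3-H8 in the sequence? The blind forecast that C7-S1 would change before C3-H8 along the path gets no firm call: the bond orders point both ways, with C7-S1 slightly ahead early in the stretch and C3-H8 ahead near its end. What of the shape of the whole path? The forecast that the path would run in one stage holds: the path runs in one stage.

I look at C3-H8, C7-S1 and O8-H8 once more. At 97% of the stretch of the path in which the bonds change the electronic energy at B3LYP-D3(BJ)/def2-SVP in the gas phase is 7.0 kcal/mol below the complex of the two partners, with C3-H8 at 1.10 Å (bond order 0.89), C7-S1 at 2.05 Å (0.74), O8-H8 at 1.97 Å (0.05). At 97% of that stretch the path is not yet at its end: the energy there lies 6.6 kcal/mol above the minimum at the product end of the path. The step has a reaction energy of -13.6 kcal/mol in electronic energy between the minima at the two ends of the path at B3LYP-D3(BJ)/def2-SVP in the gas phase. A basis as small as def2-SVP describes oxidised sulfur poorly. With the geometries unchanged, a better level, ωB97M-V/def2-TZVP, gives this step a reaction energy of -21.4 kcal/mol.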